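`CC(C)[C:8]1=[CH:4][CH:9]=[CH:7][C@@:1]1(C)[CH:3]=O`

C1 is the saturated carbon of a five-membered ring. It carries a methyl group and a formyl group, whose carbonyl carbon is C3. C8, the ring neighbour of C1, carries an isopropyl group and is drawn with a double bond to C4. The step as drawn is `CC(C)[C:8]1=[CH:4][CH:9]=[CH:7][C@@:1]1(C)[CH:3]=O>>CC(C)[C@:8]1([CH:3]=O)[CH:4]=[CH:9][CH:7]=[C:1]1C`.

As drawn, from left to right, this step is a [1,5]-sigmatropic shift of an acyl group around a cyclopentadiene ring.

The drawing shows C3-C1 breaks and C3-C8 forms. In the ring, C8-C4 drops to a single bond and C4-C9 rises to a double bond. Likewise C9-C7 drops to a single bond and C1-C7 rises to a double bond.

The forecaster pictured C3 bridging C1 and C8 at the transition state, partly bonded to both ring carbons. The two bonds should change together through that bridged geometry, on a path with a single stage and one saddle. Reactant and product were expected to be close in energy, so the forecaster concluded that the transition state would be central. The forecaster reasoned that the carbonyl carbon could accept electron density from the ring during the shift, and it expected a barrier below what a saturated alkyl group would need.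

The two bonds to follow along the path are C3-C1 and C3-C8. Energies are given in electronic energy at B3LYP-D3(BJ)/def2-SVP in the gas phase and a barrier is counted from the minimum at the reactant end of the path, unless something else is named. Bond orders are Wiberg bond orders in the IAO basis.

Where do C3, C1 and C8 stand near the reactant end of the path? At 2% of the stretch of the path in which the bonds change, the electronic energy at B3LYP-D3(BJ)/def2-SVP in the gas phase is 2.4 kcal/mol above the minimum at the reactant end of the path, with C3-C8 at 2.22 Å (bond order 0.10), C3-C1 at 1.57 Å (0.86).

Where does the transition state lie? The transition state is reached at 48% of the stretch of the path in which the bonds change. The blind forecast that the transition state would be central holds: the two forming and breaking bonds have made 49% of their change in bond order at the transition state, on average: by that measure (under 40% early, over 60% late) it is central; where it lies on the way, in per cent of the stretch, is another measure.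

How high is the saddle point? The calculation gives a 13.0 kcal/mol barrier in electronic energy above the minimum at the reactant end of the path at ωB97M-V/def2-TZVP//B3LYP-D3(BJ)/def2-SVP in the gas phase. The path itself has a 12.4 kcal/mol barrier in electronic energy above the minimum at the reactant end of the path at B3LYP-D3(BJ)/def2-SVP in the gas phase. The blind forecast of 24.0 kcal/mol for the barrier in electronic energy above the minimum at the reactant end of the path at B3LYP-D3(BJ)/def2-SVP in the gas phase turned out 11.6 kcal/mol too high.

Do the two bonds change together or one after the other? C3-C8 has made half of its change by 50% of the stretch of the path in which the bonds change, and C3-C1 has made half of its change by 47% of that stretch. The blind forecast that the two bonds would change together along the path is left without a verdict here.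

How many stages does the path have? The forecast that the path would run in one stage holds: the path has a single stage.

Where do C3-C8 and C3-C1 stand on the far side of the saddle point? At 76% of the stretch of the path in which the bonds change, the electronic energy at B3LYP-D3(BJ)/def2-SVP in the gas phase is 4.6 kcal/mol above the minimum at the reactant end of the path, with C3-C8 at 1.62 Å (bond order 0.80), C3-C1 at 2.14 Å (0.14).

The point at 76% of that stretch is not the path's end: its energy stands 5.7 kcal/mol above the minimum at the product end of the path. The step has a -1.1 kcal/mol reaction energy in electronic energy between the minima at the two ends of the path at B3LYP-D3(BJ)/def2-SVP in the gas phase.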